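Rings first: in `[C:1]([NH:4][c:3]1c(C2CC2)c(n[nH:2]1)-c1ncccc1)(=[O:5])[c:7]1ccc(cc1)OC`, case A, a methoxybenzene ring and a pyrazole ring are joined by an amide link. The carbonyl carbon C1 sits on C7 of the benzene ring, while N4 carries H4 and sits on C3 of the pyrazole. C3 has the ring nitrogen bearing H2 on one flank and a carbon with a cyclopropyl group on the other, and a pyridine ring joins the pyrazole at the carbon beside its remaining ring nitrogen.

The step, each time, is a rotation about the bond from carbon to nitrogen in an N-aryl amide. My notes take the molecules one at a time, from the start through the saddle point to the end form. The structures and energies rest on a neural network potential, OrbMol v2.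

C3 and H4 of case A trade places: C3 is on the side of O5 at the outset, H4 at the finish. At the top C1-N4 of case A comes to 1.46 Å; it is 1.37 Å at the outset and 1.38 Å at the finish. The distance H2···O5 of case A moves from 2.1 Å through 3.7 Å at the top to 4.0 Å. A turn about C7-C1 of case A comes with the motion, and the group joined through N4-C3 of case A turns as well.

Next come the rings of `C1[C@H](CC[C@@H](Oc2cc[c:9](cc2)[C:13](=[O:10])[NH:8][c:12]2onc(n2)Cc2ccccc2)C1)C(=O)O`, case B: a cyclohexane bearing a carboxylic acid is joined through an ether oxygen to a benzene ring, and that benzene ring leads through the amide to an oxadiazole. C13 carries O10 and sits on C9 of the benzene ring. N8 carries H8 and sits on C12 of the oxadiazole, where a ring nitrogen and the ring oxygen flank C12 and a benzyl group sits across the ring.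

At the outset C12 of case B stands on the side of O10, and at the finish H8 does. C13-N8 of case B goes from 1.40 Å at the outset to 1.46 Å at the top and to 1.41 Å at the finish. The group joined through C13-C9 of case B turns as well.

Then `C(F)(c1ccc(Cn2n[c:17]([C:15](=[O:16])[NH:19][c:14]3c4cc(c(cc4[nH]c3)F)F)[n:20]c2)cc1)(F)F`, case C, pairs a difluoroindole with a triazole through the amide, and a ring nitrogen of the triazole holds a benzyl group with a trifluoromethyl group on its benzene ring. N19 carries H19 and sits on C14 of the indole, while C15 carries O16 and sits on C17 of the triazole, with the ring nitrogen N20 bonded to C17.

At the outset C14 of case C stands on the side of O16, and at the finish H19 does. At the outset C15-N19 of case C is 1.35 Å, at the top 1.44 Å, at the finish 1.37 Å. The contact H19···N20 of case C is 2.2 Å at the outset, 3.5 Å at the top and 4.0 Å at the finish. A turn about N19-C14 of case C comes with the motion, and the group joined through C15-C17 of case C turns as well.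

Now the question for the whole group: how do the barriers rank? Barriers count from the starting form, as gas-phase electronic energy. The calculation returns a barrier of 8.4 kcal/mol for case B. Each barrier comes from one starting conformer only. The other entries are a climb of 16.9 kcal/mol to the saddle point for case A and a climb of 22.0 kcal/mol to the saddle point for case C. From the lowest barrier to the highest the order is case B, case A, case C. The end of case B lies 1.0 kcal/mol above the start. The molecules differ in more than the groups next to the axis. The end of case A lies 6.7 kcal/mol above the start. Each molecule has one located saddle point here, and others may exist. Counted from the start, the final form of case C is 7.0 kcal/mol higher. OrbMol v2 approximates ωB97M-V in def2-TZVPD.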